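Bonds to make and bonds to change, by label, from the reaction as drawn: `Br[C:8]#[N+:5][O-:6].CC(=O)C1=CC(=O)[CH:4]=[CH:7]C1=O>>CC(=O)C1=CC(=O)[C@@H:4]2[O:6][N:5]=[C:8](Br)[C@@H:7]2C1=O`. As drawn, from left to right, this step is a 1,3-dipolar cycloaddition of a nitrile oxide to an alkene.

Two bonds form: C8-C7 and O6-C4. Nothing is drawn as breaking outright. C8-N5 drops to a double bond, and C7-C4 drops to a single bond. O6-N5 is drawn single on both sides.

Now the partners. The nitrile oxide is a chain of bromine, C8, N5 and O6. Bromine is the only substituent on C8, which has no hydrogen, and C8 is triply bonded to N5. N5 carries the formal positive charge and O6 the formal negative one.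

The alkene partner is a quinone: a six-membered ring with two ring carbonyl groups, separated on each side by two ring carbons. Each of those carbon pairs is drawn as a double bond. The pair that reacts is C7-C4, where each carbon bears one hydrogen and is bonded to one ring carbonyl carbon. The other pair has an acetyl group on one carbon and a hydrogen on the other. The carbonyl carbon bonded to C7 is also bonded to the acetyl-bearing carbon, while the carbonyl carbon bonded to C4 is also bonded to the ring carbon with the hydrogen. C8 therefore bonds to the alkene carbon on the acetyl side of the ring, and O6 to the one on the far side.

New in the product is a five-membered ring of C4, O6, N5, C8 and C7, fused to the six-membered ring at C7-C4. C4 and C7 are now stereocentres, each with one hydrogen, C8 keeps its bromine, and the formal charges are gone.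

Geometries from B3LYP-D3(BJ)/def2-SVP; on them electronic energies in the gas phase, barriers from the complex of the two partners. Counted from the separated molecules this step's barrier at B3LYP/def2-SVP is 10.9 kcal/mol: the two first bind to a complex 0.8 kcal/mol below them, and it is from that complex that the climb to the saddle point starts; so the barriers here count from it. Keep basis-set superposition in mind: with a double-zeta basis, partners that sit close use each other's basis functions, so the complex and the saddle point both come out a few kcal/mol too low relative to the separated molecules. From B3LYP/def2-SVP to B3LYP-D3(BJ)/def2-SVP this step's barrier goes from 11.7 kcal/mol to 10.5 kcal/mol: by -1.2 kcal/mol. Its class, 1,474 steps computed alike, has a median of -2.3 kcal/mol for that change, with eight of ten from -3.4 kcal/mol to -1.2 kcal/mol: this step lies at the upper edge of that span. A next step of this class computed alike: its barrier at B3LYP/def2-SVP plus the class's median, give or take 1.1 kcal/mol, is what to expect at B3LYP-D3(BJ)/def2-SVP: it held in eight of ten or more of these steps. On this step itself 11.7 kcal/mol with the median added gives 9.4 kcal/mol, 1.1 kcal/mol from the 10.5 kcal/mol at B3LYP-D3(BJ)/def2-SVP: within that allowance; without the median added the miss is 1.2 kcal/mol; this step is one of the 1,474 steps counted.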